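Student: What happens when this sulfide meets this bromide, and how high is the climb?

Tutor: Start with what sits on the reacting atoms in `CC(=O)C[S:1]C.N#C[CH2:8][Br:3]>>CC(=O)C[S@@+:1](C)[CH2:8]C#N.[Br-:3]`. S1 carries a methyl group and a methylene group, and that methylene is joined to the ketone carbon. C8 is a methylene carbon that bears a cyano group and Br3. The drawing asks for two changes: S1-C8 forms and C8-Br3 breaks. On the right, S1 has three carbon neighbours and a positive formal charge, and Br3 stands alone as bromide.

As drawn, from left to right, this step is a bimolecular alkylation of a sulfide by an alkyl halide to a sulfonium salt.

Now let us reason from the structures, the way the forecaster did. The forecaster judged the neutral sulfur to be a reasonably good nucleophile, though not a strongly activated one. The forecaster reasoned that the ketone should pull some density from S1 and raise the barrier a little. It reasoned that the cyano group on C8 should accept density at the transition state, and that bromide should be a good leaving group. Both effects should pull the barrier down. The forecaster reasoned that two neutral partners must build an ion pair, so it expected a moderate barrier. The forecaster pictured a path in one stage. It expected the two bonds to change together, with neither clearly leading. It expected a central transition state as well.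

Now we can turn to the calculation, and two conventions come along with it. What follows is electronic energy at B3LYP-D3(BJ)/ma-def2-SVP (with p functions on hydrogen) in a conductor-like polarizable continuum model of acetonitrile wherever nothing else is named, with each barrier counted from the complex of the two partners; the geometries were optimised in that medium too. Bond orders are Wiberg bond orders in the IAO basis.

Keep your eye on the two bonds at C8, S1-C8 and C8-Br3: 5% into the stretch of the path in which the bonds change, the electronic energy at B3LYP-D3(BJ)/ma-def2-SVP (with p functions on hydrogen) in a conductor-like polarizable continuum model of acetonitrile stands at 4.0 kcal/mol above the complex of the two partners; S1-C8 is 2.89 Å long (bond order 0.06), C8-Br3 is 2.09 Å long (0.87).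

Where does the transition state lie? The transition state lies at 50% of the stretch of the path in which the bonds change.

And how high is the climb to it? The calculation places it at a barrier of 22.0 kcal/mol in electronic energy above the complex of the two partners at ωB97M-V/def2-TZVP//B3LYP-D3(BJ)/ma-def2-SVP (with p functions on hydrogen) in a conductor-like polarizable continuum model of acetonitrile. Beside that stands a barrier of 14.2 kcal/mol in electronic energy above the complex of the two partners at B3LYP-D3(BJ)/ma-def2-SVP (with p functions on hydrogen) in a conductor-like polarizable continuum model of acetonitrile. The blind forecast of 16.0 kcal/mol for the barrier in electronic energy above the complex of the two partners at B3LYP-D3(BJ)/ma-def2-SVP (with p functions on hydrogen) in a conductor-like polarizable continuum model of acetonitrile came out 1.8 kcal/mol too high, which counts as a hit.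

On the place of that saddle point along the path, the blind forecast that the transition state would be central holds: judged by how far the bond changes have come at the transition state, 49% on average (under 40% early, over 60% late), the transition state is central; the per cent of the stretch says where it lies on the way, which is another measure.

Each of the two bonds can also be followed on its own. S1-C8 is half changed at 56% of the stretch of the path in which the bonds change. C8-Br3 is half changed at 45% of that stretch. The blind forecast that the two bonds would change together along the path has the numbers leaning against it: they put the breaking of C8-Br3 ahead of the forming of S1-C8, though not by enough on every measure for a firm call.

As for the shape of the path, the forecast that the path would run in one stage holds: along the path the bonds change in one stage.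

Return now to the two bonds at C8: 98% into the stretch of the path in which the bonds change, the electronic energy at B3LYP-D3(BJ)/ma-def2-SVP (with p functions on hydrogen) in a conductor-like polarizable continuum model of acetonitrile stands at 1.6 kcal/mol above the complex of the two partners; S1-C8 is 1.94 Å long (bond order 0.87), C8-Br3 is 2.97 Å long (0.05).

At 98% of that stretch the path is not yet at its end: the energy there lies 7.1 kcal/mol above the minimum at the product end of the path. The step comes out with a reaction energy of -5.5 kcal/mol in electronic energy between the minima at the two ends of the path at B3LYP-D3(BJ)/ma-def2-SVP (with p functions on hydrogen) in a conductor-like polarizable continuum model of acetonitrile.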